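`C1CC1[C:1]#[N+:3][O-:6].CC[CH:2]=[S:5]`

Five atoms make up the ring in which the bonds change: C1, N3 and O6 from one molecule, C2 and S5 from the other. The reaction as drawn is `C1CC1[C:1]#[N+:3][O-:6].CC[CH:2]=[S:5]>>CC[C@@H:2]1[O:6][N:3]=[C:1](C2CC2)[S:5]1`. As drawn, from left to right, this step is a 1,3-dipolar cycloaddition of a nitrile oxide to a thiocarbonyl group. In the left-hand molecule, C1 carries the cyclopropyl group and is triply bonded to N3. N3 bears a formal positive charge and is singly bonded to O6, which bears a formal negative charge. The two formal charges cancel, and the molecule is neutral overall. The chain of three atoms C1, N3, O6 has C1 and O6 as its ends. In the right-hand molecule, C2 carries an ethyl group and a hydrogen and is doubly bonded to S5.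

The drawn product links the ends of the chain to the two atoms of that double bond. Two bonds form, C1-S5 and O6-C2, and S5-C2 drops to a single bond. C1-N3 is triple on the left of the arrow and double on the right, while O6-N3 is drawn single on both sides. In the product, S5 bridges C1 and C2, O6 bridges N3 and C2, and the ring of five atoms carries no formal charges. The cyclopropyl ring and the ethyl chain stand outside this ring, and their bonds are drawn alike on both sides. C2 now holds four different substituents, and the product is drawn with one configuration there.

The setting, unless another is named: electronic energy, B3LYP-D3(BJ)/def2-SVP, the gas phase, with a barrier measured from the complex of the two partners. For the bonds, bond orders are Wiberg bond orders in the IAO basis. The pairs of atoms to watch along the path are C1 with S5 and O6 with C2, and neither pair is bonded in the molecules as drawn on the left. 3% into the stretch of the path in which the bonds change, the electronic energy at B3LYP-D3(BJ)/def2-SVP in the gas phase stands at 2.6 kcal/mol above the complex of the two partners; C1-S5 is 2.86 Å long (bond order 0.06), O6-C2 is 2.57 Å long (0.08).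

Where does the transition state lie along this stretch? The transition state lies at 35% of the stretch of the path in which the bonds change. How high is the barrier? The climb comes out as a 6.2 kcal/mol barrier in electronic energy above the complex of the two partners at B3LYP-D3(BJ)/def2-SVP in the gas phase, with a 7.4 kcal/mol barrier in electronic energy above the complex of the two partners at ωB97M-V/def2-TZVP//B3LYP-D3(BJ)/def2-SVP in the gas phase beside it. How far have the two forming bonds come at this saddle point? At the transition state the two forming bonds stand, on average, at 25% of their change in bond order; under 40% counts as early and over 60% as late, so it is early; the per cent of the stretch measures something else, the place on the way. C1 with S5 and O6 with C2 are again the pairs to read at the transition state. 35% into the stretch of the path in which the bonds change, the electronic energy at B3LYP-D3(BJ)/def2-SVP in the gas phase stands at 6.2 kcal/mol above the complex of the two partners; C1-S5 is 2.50 Å long (bond order 0.26), O6-C2 is 2.25 Å long (0.25). The path goes on beyond the point at 35% of that stretch: the energy there is still 41.0 kcal/mol above the minimum at the product end of the path. The step comes out with a -34.8 kcal/mol reaction energy in electronic energy between the minima at the two ends of the path at B3LYP-D3(BJ)/def2-SVP in the gas phase. For steps of this kind the more reliable ωB97M-V/def2-TZVP puts the reaction energy about 10 kcal/mol lower than B3LYP-D3(BJ)/def2-SVP does, which would make it about -45 kcal/mol for this step.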